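On first sight of the structures the forecaster judged that the molecule with the charged nitrogen would be very reactive toward almost any pi bond. I write the step down before I go on: `C[N+:5](=[CH2:6])[CH2-:7].CC(C)OC[C:4]#[CH:3]>>CC(C)OC[C:4]1=[CH:3][CH2:6][N:5](C)[CH2:7]1`.

As drawn, from left to right, this step is a 1,3-dipolar cycloaddition of an azomethine ylide to an alkyne.

Partner A is `[CH2:6]=[N+:5]([CH2-:7])C`, which bears N5, C6 and C7, and partner B is `[CH:3]#[C:4]COC(C)C`, which bears C3 and C4.

I begin with partner A. N5 carries a formal plus charge and a methyl group. It is double bonded to C6. C7 is a methylene end with the formal minus charge. I move to partner B. C3 and C4 share the triple bond. C3 carries one hydrogen. C4 carries a methylene group linked to an ether oxygen, and that oxygen carries an isopropyl group.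

Now the ring. Two bonds must form, C6-C3 and C7-C4. They link the ends of partner A to the ends of the triple bond, so a ring of five atoms closes: N5, C6, C3, C4, C7. C6-N5 drops to a single bond. In the product, C3 and C4 share a double bond.

I go back to the forecaster's reasoning. The forecaster judged the triple bond to be only weakly polarized. It reasoned that the ether oxygen would neither strongly withdraw nor donate. It thought partner B essentially unactivated. It reasoned from a very reactive partner A and a neutral partner B to a definite value for the barrier above the complex.

The lengths came next. The forecaster argued that the two carbon ends of partner A would be electronically equivalent. It reasoned that any difference would come from partner B. It expected a nucleophilic carbon to reach terminal C3 most easily. It thought C4 harder to approach with its alkoxymethyl group. It expected C6-C3 to be shorter than C7-C4 at the transition state. The forecaster expected an early transition state with both forming bonds still long because it pictured a strongly exothermic step.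

I leave that reasoning there and turn to the calculation. I take the saddle point bond by bond. It has C6-C3 measuring 2.55 Å at the transition state. The forecast of 2.25 Å for C6-C3 came out 0.30 Å too short. Across the ring stands C7-C4 measuring 2.57 Å. The forecast of 2.42 Å for C7-C4 came out 0.15 Å too short, which counts as a hit.

I need a yardstick for these distances. The optimised product has C6-C3 measuring 1.50 Å at the product end of the path and C7-C4 measuring 1.51 Å.

How far have the bonds come? By bond order is meant the Wiberg bond order in the IAO basis, by charge the IAO charge, at B3LYP-D3(BJ)/def2-SVP. At the saddle point I read a bond order of 0.19 for C6-C3 at the transition state and a bond order of 0.17 for C7-C4. The framework of the two partners shows a bond order of 1.37 for C6-N5, a bond order of 1.35 for N5-C7 and a bond order of 2.67 for C3-C4. C6-C3 has covered 15% of the way to its product bond order, and C7-C4 has covered 14% of the way to its product bond order. On average the two forming bonds stand at 14% of their change in bond order. The blind forecast that the transition state would be early holds: the transition state is early.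

I look next at the whole path. The path runs in one stage, and along the path C6-C3 and C7-C4 change together.

Which way does charge flow? Partner A has given up 0.12 e of charge at the transition state, and partner B has taken up 0.12 e of charge at the transition state. Among the frontier orbitals I compare both pairings, and the gap from the HOMO of partner A to the LUMO of partner B at B3LYP-D3(BJ)/def2-SVP, 4.8 eV, is smaller than the gap from the HOMO of partner B to the LUMO of partner A at B3LYP-D3(BJ)/def2-SVP, 7.2 eV.

Now I need energies. Here the level is ωB97M-V/def2-TZVP//B3LYP-D3(BJ)/def2-SVP in the gas phase, energies are told in electronic energy and a barrier is measured from the complex of the two partners, save where something else is named. I start with the price of reshaping each molecule. Partner A needs 3.3 kcal/mol of electronic energy to distort partner A into its transition-state shape at B3LYP-D3(BJ)/def2-SVP in the gas phase. Partner B needs 4.3 kcal/mol of electronic energy to distort partner B into its transition-state shape at B3LYP-D3(BJ)/def2-SVP in the gas phase. Against those two costs stands an electronic interaction energy of -11.9 kcal/mol between the two distorted partners at the transition state at B3LYP-D3(BJ)/def2-SVP in the gas phase.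

I go to the end of the step. The minima are separated by a reaction energy of -83.7 kcal/mol between the minima at the two ends of the path, in electronic energy at ωB97M-V/def2-TZVP//B3LYP-D3(BJ)/def2-SVP in the gas phase.

One question remains: how high is the saddle point? The calculation gives a 2.3 kcal/mol barrier above the complex of the two partners, in electronic energy at ωB97M-V/def2-TZVP//B3LYP-D3(BJ)/def2-SVP in the gas phase. The blind forecast of 11.0 kcal/mol for the barrier in electronic energy above the complex of the two partners at ωB97M-V/def2-TZVP//B3LYP-D3(BJ)/def2-SVP in the gas phase came out 8.7 kcal/mol too high.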